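`C[C:6](=O)[C@H:4](C)[C@@H:8](N)[OH:5]`

At the reactant end of the path, C4 carries a methyl group, a hydrogen and an acetyl group, the last joined through its carbonyl carbon C6. The neighbouring carbon C8 carries an amino group, a hydrogen and the hydroxyl oxygen O5. The reaction as drawn is `C[C:6](=O)[C@H:4](C)[C@@H:8](N)[OH:5]>>C[C:6](=O)[C@@H:8](N)[C@H:4](C)[OH:5]`. Reading the two sides against each other, the acetyl group has moved from C4 to C8 and the hydroxyl group from C8 to C4, so the two neighbouring carbons have traded one substituent each. Reactant and product are therefore isomers. The methyl group stays on C4, the amino group stays on C8, and the link between these two carbons is present on both sides. C6 keeps its carbonyl oxygen and its own methyl group, and O5 keeps its hydrogen. Both C4 and C8 are stereocentres in the two structures as drawn. Two bonds break, C4-C6 and C8-O5. Two bonds form, C8-C6 and C4-O5. The reacting atoms C4, C6, C8 and O5 form a ring of four atoms at the transition state.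

From here the reaction is followed along its path. What follows is electronic energy at B3LYP-D3(BJ)/def2-SVP in the gas phase wherever nothing else is named, with each barrier counted from the minimum at the reactant end of the path. By bond order is meant the Wiberg bond order in the IAO basis, by charge the IAO charge.

The bonds to look at are the two that break, C4-C6 and C8-O5, beside the two that form, C8-C6 and C4-O5. In the calculation, at 26% of the stretch of the path in which the bonds change the electronic energy at B3LYP-D3(BJ)/def2-SVP in the gas phase is 62.4 kcal/mol above the minimum at the reactant end of the path, with C8-C6 at 2.46 Å (bond order 0.02), C4-O5 at 2.31 Å (0.03), C4-C6 at 1.87 Å (0.75), C8-O5 at 2.02 Å (0.57).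

Where does the transition state lie on this stretch? The transition state comes at 51% of the stretch of the path in which the bonds change. How far have the four bonds moved by that point? The four forming and breaking bonds have made 50% of their change in bond order at the transition state, on average: by that measure (under 40% early, over 60% late) it is central; where it lies on the way, in per cent of the stretch, is another measure.

How high does the path reach? The calculation gives a barrier in electronic energy above the minimum at the reactant end of the path at B3LYP-D3(BJ)/def2-SVP in the gas phase that comes to 94.8 kcal/mol. Beside it stands a barrier in electronic energy above the minimum at the reactant end of the path at ωB97M-V/def2-TZVP//B3LYP-D3(BJ)/def2-SVP in the gas phase that comes to 99.2 kcal/mol.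

Do the four bonds change together or one after the other? Along the path C8-O5 changes before C4-O5. Of the bonds at C6, along the path C8-C6 lags behind C4-C6. At C8, along the path C8-C6 lags behind C8-O5. For the two bonds that break, C8-O5 is half changed at 33% of the stretch of the path in which the bonds change, and C4-C6 is half changed at 43% of that stretch. For the two that form, C4-O5 is half changed at 60% of that stretch, and C8-C6 is half changed at 68% of that stretch. The path runs in one stage.

The next atoms to look at are O5 on C4 and C6 on C8. On the computed path, at 73% of the stretch of the path in which the bonds change the electronic energy at B3LYP-D3(BJ)/def2-SVP in the gas phase is 71.0 kcal/mol above the minimum at the reactant end of the path, with C8-C6 at 2.11 Å (bond order 0.55), C4-O5 at 1.80 Å (0.71), C4-C6 at 2.39 Å (0.06), C8-O5 at 2.36 Å (0.03). At 73% of that stretch the path is not yet at its end: the energy there lies 67.0 kcal/mol above the minimum at the product end of the path. The step has a reaction energy of 4.0 kcal/mol in electronic energy between the minima at the two ends of the path at B3LYP-D3(BJ)/def2-SVP in the gas phase.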